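Let us start with what is drawn on the board. The four-carbon chain `N#C/[CH:1]=[CH:7]/[CH:8]=[CH2:3]` runs C1, C7, C8, C3. C1 carries a cyano group, and C3 is a plain methylene end. The partner `CO/[CH:2]=[CH:6]/C#N` has one double bond, C2-C6, with a methoxy group on C2 and a cyano group on C6. In the product `CO[C@H:2]1[CH2:3][CH:8]=[CH:7][C@@H:1](C#N)[C@@H:6]1C#N` a six-membered ring is closed. C3-C2 forms and C1-C6 forms. C8-C7 rises to a double bond, while C3-C8, C7-C1 and C2-C6 each drop to a single bond. The two cyano-bearing carbons end up as neighbours, with the methoxy carbon next to them. At the saddle point the reacting atoms make a ring of six, and we are on the exo path.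

How high would we put the climb from the drawings alone? The forecaster reasoned that the cyano group on the chain should make it a poor donor. It reasoned that methoxy and cyano on one double bond should dull that alkene toward either kind of partner. With both sides deactivated, the forecaster expected a barrier above that of a well-matched pair. For the reaction energy, the forecaster argued that trading two pi bonds for two sigma bonds should pay well. It expected the lost conjugation of all three substituents to take something back from that.

Now we need a convention: what follows is electronic energy at ωB97M-V/def2-TZVP on geometries from B3LYP-D3(BJ)/def2-SVP in the gas phase wherever nothing else is named, with each barrier counted from the separated molecules. For our saddle point the calculation gives a barrier of 27.1 kcal/mol in electronic energy above the separated molecules at ωB97M-V/def2-TZVP//B3LYP-D3(BJ)/def2-SVP in the gas phase. On the height of the climb, the blind forecast of 25.0 kcal/mol for the barrier in electronic energy above the separated molecules at ωB97M-V/def2-TZVP//B3LYP-D3(BJ)/def2-SVP in the gas phase lies 2.1 kcal/mol under the calculated value. The product side comes out with a -34.9 kcal/mol reaction energy in electronic energy between the separate, relaxed molecules of the two sides at ωB97M-V/def2-TZVP//B3LYP-D3(BJ)/def2-SVP in the gas phase. The blind forecast of -33.0 kcal/mol for the reaction energy in electronic energy between the separate, relaxed molecules of the two sides at ωB97M-V/def2-TZVP//B3LYP-D3(BJ)/def2-SVP in the gas phase lies 1.9 kcal/mol over the calculated value and counts as a hit.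

One saddle point, then, but which number do we quote for it? We leave the geometries alone and change only the level: keeping the structures of the saddle point and of the minima on both sides as B3LYP-D3(BJ)/def2-SVP gave them, the barrier in electronic energy above the separated molecules in the gas phase is 21.3 kcal/mol at B3LYP-D3(BJ)/def2-SVP, 21.4 kcal/mol at PBE0-D3(BJ)/def2-TZVP, 26.3 kcal/mol at ωB97X-D/6-311+G(d,p), 28.1 kcal/mol at ωB97X-D/def2-TZVP and 27.1 kcal/mol at ωB97M-V/def2-TZVP. Going through the shifts one at a time, set against B3LYP-D3(BJ)/def2-SVP, PBE0-D3(BJ)/def2-TZVP//B3LYP-D3(BJ)/def2-SVP moves the barrier, counted from the separated molecules, by 0.1 kcal/mol, which counts as about the same, both in electronic energy in the gas phase. Next on the board, set against B3LYP-D3(BJ)/def2-SVP, ωB97X-D/6-311+G(d,p)//B3LYP-D3(BJ)/def2-SVP raises the barrier, counted from the separated molecules, by 5.0 kcal/mol, both in electronic energy in the gas phase. And with the other basis, set against B3LYP-D3(BJ)/def2-SVP, ωB97X-D/def2-TZVP//B3LYP-D3(BJ)/def2-SVP raises the barrier, counted from the separated molecules, by 6.8 kcal/mol, both in electronic energy in the gas phase.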